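`COC(=O)C[C:6](=[O:9])[CH:7]=[C:8]=[O:1].C[C:5](C(F)(F)F)=[O:2]`

O9-C5 and C8-O2 are the two bonds to be made in `COC(=O)C[C:6](=[O:9])[CH:7]=[C:8]=[O:1].C[C:5](C(F)(F)F)=[O:2]>>COC(=O)C[C:6]1=[CH:7][C:8](=[O:1])[O:2][C@@:5](C)(C(F)(F)F)[O:9]1`. As drawn, from left to right, this step is a [4+2] cycloaddition of an alpha-oxoketene with a carbonyl compound to a 1,3-dioxin-4-one. One molecule is a methyl ester. Its methylene group links the ester carbonyl to C6, a ketone carbon double-bonded to O9. C6 is joined to C7, which carries one hydrogen, and C7 is double-bonded to C8, the ketene carbon, which holds O1. The partner is a ketone: C5 is double-bonded to O2 and carries a methyl group and a trifluoromethyl group. The chain of four atoms O9, C6, C7 and C8 is the part of the ketene molecule that reacts, and C5 and O2 are the two atoms of the ketone that bridge its ends. O9-C5 closes one end of that bridge and C8-O2 closes the other. Nothing has to be cut outright: every pair of atoms bonded on the left is still bonded on the right. What the drawing asks for besides the two new bonds is a shift among the double bonds. O9-C6 drops to a single bond. C7-C8 drops to a single bond. C5-O2 drops to a single bond. C6-C7 rises to a double bond. What is new in the product is a six-membered ring of O9, C5, O2, C8, C7 and C6. C5 now bears both ring oxygens, O9 and O2, beside its methyl and trifluoromethyl groups, and it is drawn as one configuration. C8 is a carbonyl carbon holding O1 and ring oxygen O2. The ester arm on C6 takes no part in the changes as drawn. On geometries from B3LYP-D3(BJ)/def2-SVP throughout: electronic energies in the gas phase, with barriers from the complex of the two partners. Counted from the separated molecules this step's barrier at B3LYP/def2-SVP is 3.3 kcal/mol: the two first bind to a complex 4.3 kcal/mol below them, and it is from that complex that the climb to the saddle point starts; so the barriers here count from it. The depth of the complex is no sharp number here: in a double-zeta basis close partners borrow each other's basis functions, and that lowers both the complex and the transition state by a few kcal/mol against the separated molecules. From B3LYP/def2-SVP to B3LYP-D3(BJ)/def2-SVP this step's barrier goes from 7.6 kcal/mol to 8.2 kcal/mol: by +0.6 kcal/mol. Its class, 248 steps computed alike, has a median of -0.7 kcal/mol for that change, with eight of ten from -1.7 kcal/mol to +1.4 kcal/mol: this step lies inside that span. In eight of ten or more of these steps the class's median, added to the barrier at B3LYP/def2-SVP, gave the barrier at B3LYP-D3(BJ)/def2-SVP to within 2.1 kcal/mol: on a next step of the class computed alike allow for that much. For this step the sum is 6.9 kcal/mol and the barrier at B3LYP-D3(BJ)/def2-SVP 8.2 kcal/mol: 1.3 kcal/mol apart, within the allowance; without the median added the miss is 0.6 kcal/mol; this step is one of the 248 steps counted.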